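`COC(=O)[C:8]1=[C:1](C)[CH2:7][S@@:9](=O)[O:6][CH2:5]1>>COC(=O)[C:8]([C:1](C)=[CH2:7])=[CH2:5].O=[S:9]=[O:6]`

`C[C:1]1=[C:8](Cl)[CH2:5][O:6][S@:9](=O)[CH2:7]1>>C[C:1]([C:8](Cl)=[CH2:5])=[CH2:7].O=[S:9]=[O:6]`

Each of the two reactions drawn here, read from left to right, is a retro-hetero-Diels-Alder loss of sulfur dioxide from a sultine to a diene.

Both reactions, the methoxycarbonyl member and the chloro member alike, start from a six-membered ring of the same atoms: C8, C1, C7, S9, O6 and C5. C8 and C1 are joined by the ring's double bond, C1 bears a methyl group, and C7 and C5 are methylene carbons. C7 is bonded to S9, C5 to O6, and S9 carries a further oxygen outside the ring besides the ring oxygen O6. In both members two bonds break, C7-S9 and C5-O6, so the ring opens at two places and S9 departs with O6. C7-C1 rises to a double bond, C8-C5 rises to a double bond, C1-C8 drops to a single bond, and O6-S9 rises to a double bond. The one group that is changed stands on C8: a methoxycarbonyl group in the methoxycarbonyl member, a chlorine atom in the chloro member. C8 is itself an end of C1-C8 and of C8-C5, and it is next to C5, the carbon that gives up its bond to O6. The products of each reaction are sulfur dioxide and an open-chain diene running C7, C1, C8, C5, with the methyl group on C1 and the changed group on C8.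

Gaps of 1.0 kcal/mol or less are left uncalled; for either member a barrier is the height above the reactant at its lowest located minimum; both levels use one set of geometries, optimised at B3LYP-D3(BJ)/def2-SVP; the barriers are given in electronic energy, in the gas phase. At B3LYP/def2-SVP one finds a barrier of 18.5 kcal/mol for the methoxycarbonyl member and of 22.9 kcal/mol for the chloro member; between the two lies a gap of 4.4 kcal/mol, the methoxycarbonyl member being the lower. The barriers at B3LYP-D3(BJ)/def2-SVP are 17.4 kcal/mol for the methoxycarbonyl member and 21.7 kcal/mol for the chloro member: the two lie 4.3 kcal/mol apart, and the methoxycarbonyl member has the lower barrier. The barriers move by -1.1 kcal/mol for the methoxycarbonyl member and by -1.2 kcal/mol for the chloro member between B3LYP/def2-SVP and B3LYP-D3(BJ)/def2-SVP; with its sign, as the chloro member's barrier less the methoxycarbonyl member's, the gap reads +4.4 kcal/mol and then +4.3 kcal/mol: a move of 0.1 kcal/mol. Over 306 counted pairs, made of 266 reactions of this class, a single barrier moves by a median of 0.6 kcal/mol, the gap of a pair by a median of 0.2 kcal/mol, signs left aside; eight of ten gaps stay within 0.7 kcal/mol; taken over the 168 pairs whose gap is called at B3LYP/def2-SVP: the same order at B3LYP-D3(BJ)/def2-SVP in 145, the other order in none, too close to call in 23; this pair is one of those counted. If a further pair of this class is in question, the estimate of the gap at B3LYP-D3(BJ)/def2-SVP is the gap at B3LYP/def2-SVP, to within 0.7 kcal/mol in eight cases of ten; the barriers themselves move at least twice as far: 0.6 kcal/mol in the median against 0.2 kcal/mol; how true either level is lies outside these numbers. This pair's gap moves by 0.1 kcal/mol, within the allowance of 0.7 kcal/mol; the methoxycarbonyl member has the lower barrier at B3LYP/def2-SVP and at B3LYP-D3(BJ)/def2-SVP alike: the order holds.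

How often such an estimate holds was counted on some computed cases of the class; for further cases it may hold less often.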